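Start with what is drawn: `c1c2c(ccc1)cn[c:8]([cH:9]2)Nc1cnc(c(O[C@@H](C)CN(C)C)n1)C#N.[CH3:6]>>c1cc2c(cc1)[C@@H:9]([C:8](Nc1cnc(c(n1)O[C@@H](C)CN(C)C)C#N)N=C2)[CH3:6]`. C8 carries the amino nitrogen, which links it to the cyano-substituted ring, and C8 is also bonded to the ring nitrogen. C9 carries one hydrogen and is bonded to C8 and to a carbon of the fused benzene ring. The methyl carbon is C6. One bond forms, C9-C6, and C8-C9 falls to a single bond, which leaves the radical centre on C8 in the product.

What happens here is an attack of a small carbon radical on a ring carbon of a six-membered aromatic ring.

The forecaster reasoned that only the nitrogen-bearing ring would give up its aromatic character, and that the benzene ring would stay intact. The forecaster argued that C8-C9 had considerable double-bond character, which should make C9 a reactive site. The forecaster thought the radical at C8 would be well stabilized by the amino lone pair and by delocalization through the imine into the benzene ring. The forecaster concluded that the step should be clearly exothermic, with an early transition state. It reasoned that the barrier should be smaller than for methyl addition to benzene. The forming C9-C6 bond should be slightly longer at the transition state than in additions to less reactive arenes.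

Now the geometry. The computed structure has C9-C6 at 2.28 Å in the transition state. The forecast of 2.31 Å for C9-C6 came out 0.03 Å too long. Set against that, the computation finds C9-C6 measuring 1.54 Å in the path's last minimum. The ring bond shows a C8-C9 distance of 1.37 Å at the reactant end, a C8-C9 distance of 1.39 Å in the transition state and a C8-C9 distance of 1.50 Å in the path's last minimum.

Then the energies. Energies are gas-phase electronic energy, measured from the separated molecules.

The neural network potential OrbMol v2 produced both geometries and energies.

The climb comes out as a 4.4 kcal/mol barrier. The blind forecast of 6.0 kcal/mol for the barrier proved 1.6 kcal/mol too high. For the step as a whole, the computation yields a -28.8 kcal/mol reaction energy between the separated, relaxed molecules of the two sides. A single initial conformer underlies the barrier. The potential approximates ωB97M-V in def2-TZVPD. The energy of the separated reactants was raised by four tenths of a kcal/mol, a shift fitted to DFT on related steps.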